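How long is the forming bond at the transition state of this step, and how high is the barrier there?

We write the step on the board: `c1(C)cc(Br)c(N(C(=O)CSc2nncnc2-c2c(cccc2)Cl)C[CH:5]=[CH2:9])[c:3]c1>>C(Sc1c(ncnn1)-c1c(Cl)cccc1)C(=O)N1c2[c:3]([CH2:9][CH:5]C1)cc(cc2Br)C`. The drawing shows an attack of an aryl radical on an allyl group that closes a six-membered ring.

Let us read the left side. C3 is a ring carbon drawn with no hydrogen, and it is the open site. Its neighbour on one side carries the nitrogen, and the next ring carbon beyond that one carries bromine. The nitrogen holds two chains. One is the allyl group, whose methylene link runs to C5, which bears one hydrogen and is double-bonded to C9, the terminal carbon. The other is an acyl chain that runs through sulfur to a ring with three nitrogens and a chlorophenyl group.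

What must change? C9-C3 forms. C9-C5 drops to a single bond, and the product has its radical centre on C5. Nothing breaks as drawn.

That leaves questions for us. How near must C9 come to C3 at the transition state? How much has C9-C5 stretched there, measured against the double bond? Our reference is a C9-C5 distance of 1.32 Å at the path's reactant end. The calculation gives C9-C3 measuring 2.33 Å at the saddle, beside C9-C5 of length 1.35 Å in the transition state. For the closed ring we read a C9-C3 distance of 1.51 Å at the end of the path, with C9-C5 at 1.49 Å at the path's product end.

How large is the barrier, then? For the energies, the scale is gas-phase free energy (298 K, 1 atm, Grimme's treatment of low modes), from the reactant-side minimum. OrbMol v2 (a neural network potential) yielded both energies and geometries. The calculation puts this step at a barrier of 5.2 kcal/mol. And the product side? The step carries a reaction energy of -37.2 kcal/mol, between the path's two minima. The path was traced from a single starting conformer. The potential approximates ωB97M-V with def2-TZVPD.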